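The methyl member is `FC(F)[C:2]#[N+:7][S-:3].C[C:1]1=[CH:5]CCCC1=O>>C[C@@:1]12C(=O)CCC[C@@H:5]1[S:3][N:7]=[C:2]2C(F)F`, and the methoxy member is `FC(F)[C:2]#[N+:7][S-:3].CO[C:1]1=[CH:5]CCCC1=O>>CO[C@@:1]12C(=O)CCC[C@@H:5]1[S:3][N:7]=[C:2]2C(F)F`. The pair shown is made of two reactions of a single class: from left to right as drawn, a 1,3-dipolar cycloaddition of a nitrile sulfide to an alkene each time.

The single change between the two structures lies on C1: the methyl member carries a methyl group there, and the methoxy member carries a methoxy group, joined to C1 through its oxygen. Two molecules stand on the left-hand side of each reaction. One, common to both members, is the nitrile sulfide, a chain of C2, N7 and S3 with a triple bond between C2 and N7, a formal positive charge on N7, a formal negative charge on S3 and a difluoromethyl group on C2. The other is a six-membered ring ketone. Its ring holds a double bond between C1 and C5, with C1 bonded to the carbonyl carbon and C5 bearing one hydrogen. One molecule stands on the right-hand side, with two fused rings, one six-membered and one five-membered. The five-membered ring runs through C1, C2, N7, S3 and C5. Two bonds form, C2-C1 and S3-C5. C1-C5 drops to a single bond, C2-N7 is a double bond on the right-hand side, and the formal charges on N7 and S3 are gone. No atom loses a neighbour. The changed group sits directly on C1, one of the atoms whose bonds change, on both sides: on the left-hand side C1 is a doubly bonded ring carbon, and on the right-hand side it is bonded to C2, C5, the carbonyl carbon and the changed group.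

The reaction energies compared are electronic ones, for the gas phase; lower means more negative or less positive, and a lower member is named only where the two differ by more than 1.0 kcal/mol; structures are not part of the comparison: reactants and products are those optimised at B3LYP-D3(BJ)/def2-SVP for both levels; either member's reaction energy is a difference between the separate, relaxed molecules of the two sides: right-hand side less left-hand side. At B3LYP-D3(BJ)/def2-SVP the reaction energy of the methyl member is -46.8 kcal/mol and that of the methoxy member -41.6 kcal/mol; the difference comes to 5.2 kcal/mol, and the lower value belongs to the methyl member. The methyl member has a reaction energy of -40.9 kcal/mol at B3LYP-D3(BJ)/def2-TZVP, the methoxy member one of -36.5 kcal/mol: the methyl member is lower in reaction energy by 4.4 kcal/mol. Run the methoxy member's reaction forwards and the methyl member's backwards, on paper: the energy of that exchange is the methoxy member's reaction energy less the methyl member's. Between B3LYP-D3(BJ)/def2-SVP and B3LYP-D3(BJ)/def2-TZVP the shifts in reaction energy are +5.9 kcal/mol for the methyl member, +5.1 kcal/mol for the methoxy member: the difference goes from +5.2 kcal/mol to +4.4 kcal/mol, a change of 0.8 kcal/mol. From 621 reactions of this class 1,131 pairs were formed and counted: by size, reaction energies shift by 3.6 kcal/mol in the median and differences change by 0.5 kcal/mol; eight in ten differences change by no more than 1.1 kcal/mol; a lower member can be named at B3LYP-D3(BJ)/def2-SVP in 879 pairs: at B3LYP-D3(BJ)/def2-TZVP the same member is lower in 820, the other in none, and the call is too close in 59; this pair is part of that count. If the pair is a new one of this class, no correction is applied: the difference at B3LYP-D3(BJ)/def2-SVP is taken over at B3LYP-D3(BJ)/def2-TZVP, and eight times out of ten that misses by 1.1 kcal/mol or less; in 820 of the 879 ranked pairs the lower member stays the same; single reaction energies are shifted at least twice as much, 3.6 kcal/mol against 0.5 kcal/mol in the median; the 1.1 kcal/mol reflects how the differences scatter, not how accurate either level is. This pair's own difference changes by 0.8 kcal/mol between the two settings, within the rule's 1.1 kcal/mol; the methyl member stays the lower member, at B3LYP-D3(BJ)/def2-SVP and at B3LYP-D3(BJ)/def2-TZVP.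

How often such an estimate holds was counted on some computed cases of the class; for further cases it may hold less often.

The reaction energies are better taken from ωB97M-V/def2-TZVP, which on the same geometries gives -54.2 kcal/mol for the methyl member and -49.9 kcal/mol for the methoxy member.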